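`C[C:2](C)=[CH:9][CH2:8][O:6][S@@:5](=O)CC#N`

The reacting atoms form a ring of five, S5, O6, C8, C9 and C2, and this drawing carries their labels: `C[C:2](C)=[CH:9][CH2:8][O:6][S@@:5](=O)CC#N>>C[C:2](C)([CH:9]=[CH2:8])[S:5](=O)(CC#N)=[O:6]`. Read from left to right, C2-S5 forms and C8-O6 breaks. C9-C8 rises to a double bond, C2-C9 drops to a single bond, and O6-S5 gains double-bond character.

The reactant drawn there is `C[C:2](C)=[CH:9][CH2:8][O:6][S@@:5](=O)CC#N`, the cyanomethyl member. Its partner in this comparison is `C[C:2](C)=[CH:9][CH2:8][O:6][S@:5](=O)c1cccc(Cl)c1`, the 3-chlorophenyl member, and the two differ in one place: the group on S5. S5 gains a bond in this step, and the varied group is attached directly to that atom.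

What has to be known? Does a change on that atom alter the height of the step at all? If it does, does anything show in the bond being made at S5, in the bond being broken at O6, or in neither? And does the step end at a different energy?

A height needs a convention. Unless something else is named, an energy here is an electronic energy at ωB97M-V/def2-TZVP on geometries from B3LYP-D3(BJ)/def2-SVP in the gas phase and a barrier is counted from the reactant at its lowest located minimum. In the calculation, from the cyanomethyl member to the 3-chlorophenyl member the barrier in electronic energy above the reactant at its lowest located minimum at ωB97M-V/def2-TZVP//B3LYP-D3(BJ)/def2-SVP in the gas phase goes up by 3.8 kcal/mol, from 32.5 kcal/mol to 36.3 kcal/mol.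

A barrier is one number, and the transition states have to be looked at member by member. By bond order is meant the Wiberg bond order in the IAO basis, by charge the IAO charge, at B3LYP-D3(BJ)/def2-SVP. The varied group stands on S5. The next bond to ask about is C2-S5, and it has to be weighed against C8-O6. Which of the two has come further in each member? At the transition state of the cyanomethyl member, C8-O6 is further along than C2-S5, and C8-O6 is further along than C2-S5 at the transition state of the 3-chlorophenyl member. Where along the path does each saddle point stand? In the optimised structures, the transition state is central in both members.

A sceptic still wants the shares of change and the charges on the reacting atoms, pair by pair. The two members are about the same in the share of its change in bond order that C2-S5 has made, the share of its change in bond order that C8-O6 has made, the charge on C2, the charge on C8, the charge on O6 and the charge on S5, all at the transition state.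

The end of the step remains to be checked. The products are `C=CC(C)(C)S(=O)(=O)CC#N` and `C=CC(C)(C)S(=O)(=O)c1cccc(Cl)c1`. How do the two reaction energies compare? The reaction energy in electronic energy between the reactant and the product, each at its lowest located minimum at ωB97M-V/def2-TZVP//B3LYP-D3(BJ)/def2-SVP in the gas phase for the cyanomethyl member, -7.3 kcal/mol, and that for the 3-chlorophenyl member, -7.9 kcal/mol, are about the same.

A last question: how do the two barriers stand on the method that supplied the geometries? The barrier in electronic energy above the reactant at its lowest located minimum at B3LYP-D3(BJ)/def2-SVP in the gas phase for the 3-chlorophenyl member, 35.7 kcal/mol, is higher than that for the cyanomethyl member, 31.7 kcal/mol.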